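`Clc1ccc([C@H:2]2[CH:8]=[CH:1][S:6]2)cc1`

Take the left-hand structure first and ask what hangs on the atoms of its ring. The ring in the drawing has four members, and one of them is sulfur. C2 is the saturated ring carbon, and it carries a chlorophenyl group and one hydrogen. C2 is bonded to S6 on one side and to C8 on the other. C8 and C1 each carry one hydrogen and share a double bond. S6 is bonded to C1 and carries no further group.

Here is the whole step: `Clc1ccc([C@H:2]2[CH:8]=[CH:1][S:6]2)cc1>>Clc1ccc(/[CH:2]=[CH:8]/[CH:1]=[S:6])cc1`. The step drawn here, read from left to right, is a four-electron ring opening of a 2H-thiete.

What has to change? Compare the two sides with me. Nothing leaves and nothing joins: left and right hold the same atoms. S6-C2 breaks. C1-C8 drops to a single bond. C8-C2 rises to a double bond, and S6-C1 rises to a double bond. The chlorophenyl group stays on C2, now at one end of an open chain, and the sulfur atom stands at the other end.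

What would you expect from the structures alone? The forecaster reasoned that the long, weak bond from sulfur to carbon would be softer than a carbon-carbon bond in an all-carbon ring of this size, and that this would lower the barrier. The chlorophenyl group on C2 should stabilise the allylic character building there, and that should lower the barrier further. The forecaster judged the barrier by setting these two effects against the intrinsic cost of opening the ring. The forecaster thought the new carbon-sulfur double bond would be weak, and it reasoned that the transition state should then sit centrally, leaning toward neither end. The forecaster pictured one concerted event through a single saddle, and it expected a path of one stage with no intermediate.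

Now walk the path with me. Keep one convention in mind: energies are given in electronic energy at B3LYP-D3(BJ)/def2-SVP in the gas phase, unless something else is named, and a barrier is counted from the minimum at the reactant end of the path. Charges are IAO charges and bond orders are Wiberg bond orders in the IAO basis.

Where do you look in the molecule? At S6-C2, the bond that breaks. At 2% of the stretch of the path in which the bonds change the electronic energy at B3LYP-D3(BJ)/def2-SVP in the gas phase is 5.0 kcal/mol above the minimum at the reactant end of the path, with S6-C2 at 2.03 Å (bond order 0.89).

Next comes the top of the climb. Where on the stretch does it stand? The transition state lies at 59% of the stretch of the path in which the bonds change. And the breaking bond, how does its own progress line up with that place? S6-C2 reaches half of its change at 58% of that stretch. The blind forecast that the transition state would be central holds: judged by how far the bond changes have come, the transition state is central.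

How high is that saddle, counted as a barrier? The calculation assigns the step a barrier in electronic energy above the minimum at the reactant end of the path at B3LYP-D3(BJ)/def2-SVP in the gas phase that comes to 14.3 kcal/mol. Right beside it stands a barrier in electronic energy above the minimum at the reactant end of the path at ωB97M-V/def2-TZVP//B3LYP-D3(BJ)/def2-SVP in the gas phase that comes to 22.2 kcal/mol. As for the climb, the blind forecast of 26.0 kcal/mol for the barrier in electronic energy above the minimum at the reactant end of the path at B3LYP-D3(BJ)/def2-SVP in the gas phase lies 11.7 kcal/mol over the calculated value.

Now look at the molecule at the saddle itself, at S6-C2 once more. At 59% of the stretch of the path in which the bonds change the electronic energy at B3LYP-D3(BJ)/def2-SVP in the gas phase is 14.3 kcal/mol above the minimum at the reactant end of the path, with S6-C2 at 2.48 Å (bond order 0.52). Still to come: at 59% of that stretch the path is not yet at its end: the energy there lies 27.3 kcal/mol above the minimum at the product end of the path. The step as a whole carries a reaction energy of -13.0 kcal/mol in electronic energy between the minima at the two ends of the path at B3LYP-D3(BJ)/def2-SVP in the gas phase. The blind forecast that the path would run in one stage holds: the path has a single stage. B3LYP-D3(BJ)/def2-SVP puts this step's reaction energy too low: on the same geometries ωB97M-V/def2-TZVP gives -4.8 kcal/mol.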